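Read as drawn, the two partners are `Cl[C:5]1=[CH:6]C[CH:2]=[CH:7]1` and `O=C[C:3](Br)=[CH2:1]`. In the five-membered ring, C6 and C2 are the ends of a four-carbon chain of alternating double bonds, C6, C5, C7, C2, and the ring methylene joins these two ends. The chlorine sits on C5, next to C6. In the second molecule C3 carries both the bromine and the aldehyde group, while C1 is an unsubstituted methylene end. The product `O=C[C@@:3]1(Br)[C@H:6]2C[C@H:2]([CH:7]=[C:5]2Cl)[CH2:1]1` tells what has to happen. C6-C3 forms and C2-C1 forms. C5-C7 rises to a double bond. C6-C5 drops to a single bond, C7-C2 drops to a single bond, and C3-C1 drops to a single bond. The reacting atoms make a ring of six at the saddle point, which the calculation treats in its exo shape, with the aldehyde carbonyl s-cis to the C3-C1 double bond.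

The forecaster reasoned that the aldehyde group on C3 should ease the ring closure. It reasoned that the bromine would add some polarisation and would also weigh on the carbon that must bond to C6. The forecaster thought the chlorine would hamper the ring partner only mildly, and it thought that the ring should keep the four-carbon unit ready to react. It expected the exo approach to add somewhat to the climb. For the reaction energy, the forecaster argued that two pi bonds exchanged for two sigma bonds should release much energy, and it expected the quaternary centre at C3 to take a small part of that back.

A convention is needed before any energy is quoted: unless something else is named, an energy here is an electronic energy at ωB97M-V/def2-TZVP on geometries from B3LYP-D3(BJ)/def2-SVP in the gas phase, and a barrier is counted from the separated molecules. For this saddle point the calculation gives a 12.1 kcal/mol barrier in electronic energy above the separated molecules at ωB97M-V/def2-TZVP//B3LYP-D3(BJ)/def2-SVP in the gas phase. The blind forecast of 16.0 kcal/mol for the barrier in electronic energy above the separated molecules at ωB97M-V/def2-TZVP//B3LYP-D3(BJ)/def2-SVP in the gas phase came out 3.9 kcal/mol too high. Across the whole step it finds a -31.5 kcal/mol reaction energy in electronic energy between the separate, relaxed molecules of the two sides at ωB97M-V/def2-TZVP//B3LYP-D3(BJ)/def2-SVP in the gas phase. On the energy of reaction, the blind forecast of -33.0 kcal/mol for the reaction energy in electronic energy between the separate, relaxed molecules of the two sides at ωB97M-V/def2-TZVP//B3LYP-D3(BJ)/def2-SVP in the gas phase came out 1.5 kcal/mol too low, which counts as a hit.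

That barrier is one of several correct numbers for the same saddle point. With the level of theory varied, keeping the structures of the saddle point and of the minima on both sides as B3LYP-D3(BJ)/def2-SVP gave them, the barrier in electronic energy above the separated molecules in the gas phase is 4.4 kcal/mol at B3LYP-D3(BJ)/def2-SVP, 4.4 kcal/mol at B3LYP-D3(BJ)/6-31G(d), 5.7 kcal/mol at PBE0-D3(BJ)/def2-TZVP, 13.3 kcal/mol at ωB97X-D/def2-TZVP and 12.1 kcal/mol at ωB97M-V/def2-TZVP. Set against the level of the geometry, going from B3LYP-D3(BJ)/def2-SVP to B3LYP-D3(BJ)/6-31G(d)//B3LYP-D3(BJ)/def2-SVP, in electronic energy in the gas phase, moves the barrier, counted from the separated molecules, by 0.1 kcal/mol, which counts as about the same. For the next functional, going from B3LYP-D3(BJ)/def2-SVP to PBE0-D3(BJ)/def2-TZVP//B3LYP-D3(BJ)/def2-SVP, in electronic energy in the gas phase, raises the barrier, counted from the separated molecules, by 1.4 kcal/mol. Going from B3LYP-D3(BJ)/def2-SVP to ωB97X-D/def2-TZVP//B3LYP-D3(BJ)/def2-SVP, in electronic energy in the gas phase, raises the barrier, counted from the separated molecules, by 8.9 kcal/mol.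

The medium comes last. For toluene as a conductor-like continuum, going from the gas phase to a conductor-like polarizable continuum model of toluene at B3LYP-D3(BJ)/def2-SVP, in electronic energy, moves the barrier, counted from the separated molecules, by 0.6 kcal/mol, which counts as about the same. With the other toluene model, going from the gas phase to the SMD (solvation model based on density) continuum model of toluene at B3LYP-D3(BJ)/def2-SVP, in electronic energy, raises the barrier, counted from the separated molecules, by 1.3 kcal/mol. Turning to acetonitrile, going from the gas phase to a conductor-like polarizable continuum model of acetonitrile at B3LYP-D3(BJ)/def2-SVP, in electronic energy, raises the barrier, counted from the separated molecules, by 1.2 kcal/mol. Finally, going from the gas phase to the SMD (solvation model based on density) continuum model of acetonitrile at B3LYP-D3(BJ)/def2-SVP, in electronic energy, raises the barrier, counted from the separated molecules, by 1.7 kcal/mol.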